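`COC(=O)[C:5]1=[C:7](c2ccccc2F)[N:8](C)[C:2](=[O:10])[C:6]1=[O:1]`

N8-C2 and C2-C6 are the bonds to look at in `COC(=O)[C:5]1=[C:7](c2ccccc2F)[N:8](C)[C:2](=[O:10])[C:6]1=[O:1]>>COC(=O)[C:5](/[C:7](c1ccccc1F)=[N:8]/C)=[C:6]=[O:1].[C-:2]#[O+:10]`.

As drawn, from left to right, this step is a loss of carbon monoxide from a pyrrole-2,3-dione to an imidoylketene.

What is the molecule on the left? It is a single five-membered ring of N8, C2, C6, C5 and C7. C2 and C6 are neighbouring carbonyl carbons, C2 double-bonded to O10 and C6 double-bonded to O1, and a double bond joins C5 to C7.

What stands on the right? Two molecules. One is carbon monoxide, with C2 triply bonded to O10, the formal negative charge on C2 and the formal positive charge on O10. The other is an open chain. At one end of it lies the ketene unit, in which C6 carries two double bonds, one to O1 and one to C5. A single bond links C5 to C7, and C7 is double-bonded to N8 as an imine.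

Which bonds are gone, and which are new? N8-C2 breaks and C2-C6 breaks, and these are the two ring bonds of C2. No pair of atoms that stands apart on the left is bonded on the right. Among the bonds that remain, N8-C7 rises to a double bond, C6-C5 rises to a double bond, C5-C7 drops to a single bond, and C2-O10 rises to a triple bond.

What sits at the reacting atoms? N8 bears a methyl group, C7 an ortho-fluorophenyl group and C5 a methyl ester group.

Throughout this class one molecule becomes two; energies, geometries and harmonic frequencies alike come from B3LYP-D3(BJ)/def2-SVP, gas phase; for both reaction energies the reactant side's energy is taken off the product side's: a difference between the separate, relaxed molecules of the two sides; each species counts as an ideal gas at 1 atm, 298.15 K. This step's reaction energy is 39.1 kcal/mol in electronic energy and 22.8 kcal/mol in free energy: a correction of -16.3 kcal/mol. By itself the entropy term is -13.1 kcal/mol: each of the two products has translation and rotation of its own, where the one reactant had a single share; zero-point energy and thermal enthalpy make up the other -3.2 kcal/mol of the correction.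

Taking every class together, over 8,144 computed steps in which one molecule becomes two, none larger than 24 non-hydrogen atoms, the corrections have their median at -15.1 kcal/mol; -17.1 kcal/mol to -13.3 kcal/mol holds four in five; where no class is known, take 15.1 kcal/mol off the electronic reaction energy and keep a margin of 2.0 kcal/mol. That margin comes from the steps counted, most of which lose a small molecule, and does not hold for every class: many steps that split a molecule take off about 18 kcal/mol. Among 226 counted steps of this class the median correction is -16.5 kcal/mol; -17.0 kcal/mol to -15.8 kcal/mol holds four in five; the step told here stands inside that range. The reaction energy in free energy of a further step of this class is estimated by its electronic reaction energy less 16.5 kcal/mol, the margin being 0.7 kcal/mol, as far as that range reaches from the median; a margin here is on the correction alone, not on the reaction energy's own accuracy.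

Worked on this step, the rule by the count of molecules gives 24.0 kcal/mol; computed: 22.8 kcal/mol; 1.2 kcal/mol apart, inside the count's margin of 2.0 kcal/mol. The class's rule yields 39.1 kcal/mol less 16.5 kcal/mol, that is 22.6 kcal/mol, and leaves 0.2 kcal/mol to the computed 22.8 kcal/mol: inside the class's margin of 0.7 kcal/mol; of the two the class's rule lands nearer. On the same geometries the more reliable ωB97M-V/def2-TZVP gives this step an electronic reaction energy of +28.4 kcal/mol.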